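Question: for the step `O=C1CC/[N+:3](=[CH:2]/c2ccc(Br)cc2)[N-:7]1.C[CH:5]=[O:9]>>C[C@@H:5]1[C@@H:2](c2ccc(Br)cc2)[N:3]2CCC(=O)[N:7]2[O:9]1`, how high is the barrier, and how far does that number differ from one level of theory to another?

Two bonds have to be made, C2-C5 and N7-O9, and no bond breaks as drawn. C2-N3 drops to a single bond. C5-O9 drops to a single bond. On the left, C2 is doubly bonded to N3, which carries the formal positive charge, and N3 is joined to N7, which carries the formal negative charge. N7 stands next to the ring carbonyl group, and C2 bears the bromophenyl group. In the second molecule, C5 bears a methyl group and is doubly bonded to O9. On the right, C2, N3, N7, O9 and C5 stand in a new five-membered ring, beside the five-membered ring that held N3 and N7 on the left. As drawn, from left to right, this step is a 1,3-dipolar cycloaddition of an azomethine imine to a carbonyl group. This way round is one of two ways in which these two partners could add; calculation alone does not settle which way such partners take in an experiment.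

The saddle point of this step and the minima on both sides were optimised at B3LYP-D3(BJ)/def2-SVP. The transition state has the endo shape, with the methyl group on C5 pointing to the side of N3, the middle atom of the dipole. Every other level in this answer is a single point on those same geometries. What does each of those levels do to the barrier? What barrier stands at each of them? And what becomes of the reaction energy?

What follows is electronic energy at B3LYP-D3(BJ)/def2-SVP in the gas phase, with each barrier counted from the separated molecules, wherever nothing else is named. Begin with the level that keeps the functional of the geometry and takes another basis set: in electronic energy in the gas phase, the change from B3LYP-D3(BJ)/def2-SVP to B3LYP-D3(BJ)/6-31G(d)//B3LYP-D3(BJ)/def2-SVP lowers the barrier, counted from the separated molecules, by 1.8 kcal/mol. A further basis set on that same functional comes next, and here in electronic energy in the gas phase, the change from B3LYP-D3(BJ)/def2-SVP to B3LYP-D3(BJ)/def2-TZVP//B3LYP-D3(BJ)/def2-SVP raises the barrier, counted from the separated molecules, by 5.1 kcal/mol. Now a different functional enters, on that last basis set: in electronic energy in the gas phase, the change from B3LYP-D3(BJ)/def2-SVP to M06-2X/def2-TZVP//B3LYP-D3(BJ)/def2-SVP raises the barrier, counted from the separated molecules, by 4.5 kcal/mol. A further functional on the same basis set gives the next case, where in electronic energy in the gas phase, the change from B3LYP-D3(BJ)/def2-SVP to ωB97M-V/def2-TZVP//B3LYP-D3(BJ)/def2-SVP moves the barrier, counted from the separated molecules, by 0.1 kcal/mol: the two values count as about the same. The final level pairs the basis set of the geometry with yet another functional, and there in electronic energy in the gas phase, the change from B3LYP-D3(BJ)/def2-SVP to ωB97X-D/def2-SVP//B3LYP-D3(BJ)/def2-SVP lowers the barrier, counted from the separated molecules, by 1.6 kcal/mol.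

The barriers themselves come in the same order of levels, opening with the geometry's own level. On the geometries optimised at B3LYP-D3(BJ)/def2-SVP, the saddle point's and those of the minima on both sides, the barrier in electronic energy above the separated molecules in the gas phase comes to 27.0 kcal/mol at B3LYP-D3(BJ)/def2-SVP, 25.2 kcal/mol at B3LYP-D3(BJ)/6-31G(d), 32.1 kcal/mol at B3LYP-D3(BJ)/def2-TZVP, 31.5 kcal/mol at M06-2X/def2-TZVP, 26.9 kcal/mol at ωB97M-V/def2-TZVP and 25.4 kcal/mol at ωB97X-D/def2-SVP.

Now the reaction energy, from the two molecules on the left to the product on the right, again level by level. The geometry's own level stands at a reaction energy of 17.8 kcal/mol at B3LYP-D3(BJ)/def2-SVP in the gas phase, in electronic energy, between the separate, relaxed molecules of the two sides. Beside it comes a reaction energy of 16.7 kcal/mol at B3LYP-D3(BJ)/6-31G(d)//B3LYP-D3(BJ)/def2-SVP in the gas phase, in electronic energy, between the separate, relaxed molecules of the two sides. The next basis set yields a reaction energy of 24.5 kcal/mol at B3LYP-D3(BJ)/def2-TZVP//B3LYP-D3(BJ)/def2-SVP in the gas phase, in electronic energy, between the separate, relaxed molecules of the two sides. With the first of the other functionals, the calculation has a reaction energy of 14.0 kcal/mol at M06-2X/def2-TZVP//B3LYP-D3(BJ)/def2-SVP in the gas phase, in electronic energy, between the separate, relaxed molecules of the two sides. Next stands a reaction energy of 11.0 kcal/mol at ωB97M-V/def2-TZVP//B3LYP-D3(BJ)/def2-SVP in the gas phase, in electronic energy, between the separate, relaxed molecules of the two sides. The final level closes the series with a reaction energy of 9.5 kcal/mol at ωB97X-D/def2-SVP//B3LYP-D3(BJ)/def2-SVP in the gas phase, in electronic energy, between the separate, relaxed molecules of the two sides.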